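The reaction starts from an open chain at the reactant end of the path: `C/[C:2](=[N:3]\C1CC1)[N-:5][N+:6]#[C:9]c1ccccc1F>>C[c:2]1[n:3](C2CC2)[c:9](-c2ccccc2F)[n:6][n:5]1`. As drawn, from left to right, this step is a ring closure of an N-imidoyl nitrile imine to a 4H-1,2,4-triazole. In the reactant, C2 carries a methyl group, a double bond to N3 and a single bond to N5. N3 carries the cyclopropyl group. N5 bears a formal negative charge and is singly bonded to N6, which bears a formal positive charge. N6 is triple-bonded to C9, and C9 carries a phenyl ring with a fluorine atom ortho to the point of attachment. Read along the chain, the atoms run C9, N6, N5, C2, N3, with C9 and N3 at the two ends. The product holds a five-membered ring of three nitrogen atoms and two carbon atoms, and the two formal charges of the reactant are gone from it as drawn. The one bond drawn as new is C9-N3, which closes the ring. N3 keeps its cyclopropyl group, C2 its methyl group and C9 its fluorophenyl group. The bond orders are of Wiberg's kind, in the IAO basis. N5-C2 gains double-bond character, and C2-N3 drops to a single bond. C9-N6, a triple bond in the reactant, stands in the ring of the product. Three matters are open: where the transition state lies, how high the barrier stands and how C9-N3 proceeds along the path.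

Unless something else is named, an energy here is an electronic energy at B3LYP-D3(BJ)/def2-SVP in the gas phase and a barrier is counted from the minimum at the reactant end of the path. The path has a single stage. Where does the transition state lie? 22% of the stretch of the path in which the bonds change lies before the transition state. How far has the bond change come at that state? Judged by how far the bond change has come at the transition state, 14% (under 40% early, over 60% late), the transition state is early; the per cent of the stretch says where it lies on the way, which is another measure. How high is the barrier? The computed climb is a 5.5 kcal/mol barrier at B3LYP-D3(BJ)/def2-SVP in the gas phase, in electronic energy, above the minimum at the reactant end of the path, and beside it stands a 4.4 kcal/mol barrier at ωB97M-V/def2-TZVP//B3LYP-D3(BJ)/def2-SVP in the gas phase, in electronic energy, above the minimum at the reactant end of the path. The bond to look at along the path is C9-N3: the point at 22% of the stretch of the path in which the bonds change has an electronic energy at B3LYP-D3(BJ)/def2-SVP in the gas phase of 5.5 kcal/mol above the minimum at the reactant end of the path, with 2.42 Å for C9-N3 (bond order 0.21). At which place on the stretch is C9-N3 half changed? C9-N3 is half changed at 58% of the stretch of the path in which the bonds change. Then, for C9-N3 again, the point at 73% of the stretch of the path in which the bonds change has an electronic energy at B3LYP-D3(BJ)/def2-SVP in the gas phase of 10.1 kcal/mol below the minimum at the reactant end of the path, with 1.77 Å for C9-N3 (bond order 0.85). The path goes on beyond the point at 73% of that stretch: the energy there is still 44.3 kcal/mol above the minimum at the product end of the path. The calculation gives a -54.4 kcal/mol reaction energy at B3LYP-D3(BJ)/def2-SVP in the gas phase, in electronic energy, between the minima at the two ends of the path. B3LYP-D3(BJ)/def2-SVP puts this step's reaction energy too high: on the same geometries ωB97M-V/def2-TZVP gives -64.0 kcal/mol.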